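Student: How high is the barrier for moving the imine-bearing carbon across this ring, and how near could one come from the drawings alone?

Let us start with what the forecaster could see, and what it could see nothing of. It had the two drawn structures, the list of bonds that change, and the question. It had no energy, no length and no bond order from any calculation. The reactant is `[H]/N=[C:8](\C)[CH:7]1C[CH:5]=[N:1][O:9]1`, a five-membered ring in which O9 is joined to N1 and to C7, and C5 is drawn with a double bond to N1. A ring methylene lies between C7 and C5. C8 is the carbon of the side group; it carries a methyl group and a double bond to a nitrogen that bears a hydrogen. In the product, `[H]/N=[C:8](\C)[C@@H:5]1C[CH-:7][O+:9]=[N:1]1`, that same group stands on C5. The bond C7-C8 breaks and the bond C8-C5 forms. As drawn, C7 then carries a negative formal charge and O9 a positive one, O9 has a double bond to N1, and C5-N1 has dropped to a single bond. The reacting atoms C8, C7, C5 and the methylene between them make up a ring of four atoms at the transition state.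

From this the forecaster reasoned that C8 has to bridge two ring carbons separated by the methylene. It thought, mistakenly, that a thermal shift of a carbon group of this sort has no favourable orbital pathway; with a lone pair on O9 and the C5-N1 π bond taking part, the shift is in fact allowed by orbital symmetry. It pictured a migration forced through a tight arrangement of atoms. The forecaster judged the product to be costly as well. It argued that the side group could not spread out the charge growing on C7, and that the ring oxygen should be a poor host for positive charge. With a product lying so high, the transition state should come late and look like the charge-separated product. The new bond was expected to be already fairly short, and the old bond was expected to be stretched somewhat beyond it. The barrier should, in the forecaster's view, stand above that of ordinary rearrangements, since both the geometry and the ionic product would weigh on it.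

Now to the calculation, geometry before energy. The saddle point has a single imaginary frequency of 550i cm-1, and the path runs in one stage. For the new bond the calculation gives C8-C5 at 1.90 Å at the transition state, which ends as C8-C5 at 1.54 Å at the product end of the path. On this length: the blind forecast of 2.05 Å for C8-C5 at the transition state came out 0.15 Å too long, which counts as a hit. The old bond starts with C7-C8 at 1.53 Å at the reactant end of the path, and the calculation gives C7-C8 at 2.20 Å at the transition state. On this length: the forecast of 2.25 Å for C7-C8 came out 0.05 Å too long, which counts as a hit.

The next question is how far the two bonds have come, and for that a convention is needed: the charges are IAO charges and the bond orders are of Wiberg's kind, in the IAO basis, at B3LYP-D3(BJ)/def2-SVP. The calculation gives a bond order of 0.55 for C8-C5 at the transition state and a bond order of 0.37 for C7-C8. In terms of progress, C8-C5 stands at 58% of its change in bond order, and C7-C8 stands at 62% of its change in bond order. The ring itself takes part, with a bond order of 1.18 for C7-O9 and a bond order of 1.33 for C5-N1. On the position of the saddle point along the path: the blind forecast that the transition state would be late holds: the transition state is late.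

That leaves the energies, and again a convention comes before the numbers: what follows is electronic energy at ωB97M-V/def2-TZVP on geometries from B3LYP-D3(BJ)/def2-SVP in the gas phase wherever nothing else is named, with each barrier counted from the minimum at the reactant end of the path. Between the two ends the calculation gives a reaction energy in electronic energy between the minima at the two ends of the path at ωB97M-V/def2-TZVP//B3LYP-D3(BJ)/def2-SVP in the gas phase that comes to 49.0 kcal/mol. For the climb to the saddle point it gives a barrier of 72.5 kcal/mol in electronic energy above the minimum at the reactant end of the path at ωB97M-V/def2-TZVP//B3LYP-D3(BJ)/def2-SVP in the gas phase. On the barrier: the blind forecast of 62.0 kcal/mol for the barrier in electronic energy above the minimum at the reactant end of the path at ωB97M-V/def2-TZVP//B3LYP-D3(BJ)/def2-SVP in the gas phase came out 10.5 kcal/mol too low.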